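`CC(C)[N:1]1[C:9](=[O:4])[C:7](=O)[CH:2]=[C:8]1c1ccccc1`

How far along its path from the reactant to the products does the saddle point of this step lie, and where does that place it among the steps of its class?

An isopropyl group sits on N1 and a phenyl group sits on C8 in the step as drawn: `CC(C)[N:1]1[C:9](=[O:4])[C:7](=O)[CH:2]=[C:8]1c1ccccc1>>CC(C)/[N:1]=[C:8](\c1ccccc1)[CH:2]=[C:7]=O.[C-:9]#[O+:4]`. The step drawn here, read from left to right, is a loss of carbon monoxide from a pyrrole-2,3-dione to an imidoylketene.

The reactant is a five-membered ring made of N1, C9, C7, C2 and C8. N1 is the ring nitrogen; it is bonded to C9 and to C8, and the isopropyl group is its substituent outside the ring. C9 is a carbonyl carbon, doubly bonded to O4, and it stands between N1 and C7. C7 is the other carbonyl carbon, and its oxygen carries no label. The two carbonyl groups are therefore neighbours in the ring. C2 bears one hydrogen and is doubly bonded to C8. C8 bears the phenyl group and is bonded to N1, which closes the ring.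

N1-C9 breaks and C9-C7 breaks. These are the two bonds that break, and both end on C9. C9 and O4 leave the ring as carbon monoxide, drawn with a formal negative charge on carbon and a formal positive charge on oxygen. C9-O4 is drawn double on the left and triple on the right.

The other four ring atoms stay joined as an open chain running N1, C8, C2, C7. N1-C8 rises to a double bond. C2-C8 drops to a single bond. C7-C2 rises to a double bond, and C7, still bearing its oxygen, becomes the ketene end of the chain. The isopropyl group stays on N1, the phenyl group stays on C8, and the hydrogen stays on C2. No bond forms between atoms that are apart in the reactant. One molecule gives two, and the only ring left in the imidoylketene is that of the phenyl group.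

Counted from the minimum at the reactant end of the path, the energies are electronic, at B3LYP-D3(BJ)/def2-SVP in the gas phase; how far a bond has come is measured by the share made of its change in Wiberg bond order from end to end of the path. 44.8 kcal/mol is the barrier, +37.2 kcal/mol the reaction energy. The saddle point in numbers: N1-C9 2.12 Å (bond order 0.31) and C9-C7 2.25 Å (bond order 0.25). There the two breaking bonds have come 72% of their way on the mean; in its class, 227 steps computed alike, the median is 74% and eight of ten lie between 71% and 77%: this step lies at the lower edge of that span, within a point of its end. Of these steps the half with a reaction energy of +38.0 kcal/mol or under has its saddle points at a median of 73%, the other half at 76%: in this class the bonds have come less far at the saddle points of the less uphill steps; this step is of the less uphill half. Its class beside two others computed alike, in the order of their median reaction energies; each gives that median and the median of how far the bonds have come at the saddle points: 127 steps of the kind a 1,2-shift of hydrogen in a singlet carbene: -55.2 kcal/mol, 48%; 35 steps of the kind a haloboration of an alkyne, boron and the halogen adding to one side over four centres: -12.2 kcal/mol, 41%; this step's own class, 227 steps: +38.0 kcal/mol, 74%. On a next step of this step's class allow for 3 points to either side of the class's median: eight of ten or more of its steps lie within that; less far the less uphill that next step is. This step's reaction energy is better taken from ωB97M-V/def2-TZVP, which on the same geometries gives +28.1 kcal/mol. At ωB97M-V/def2-TZVP the median reaction energy for this step's class would be about +29 kcal/mol in place of +38.0 kcal/mol.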